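`[Pd+:2]<-1([c:1]2ccccc2NC2COC(=O)C=2c2cc(Cl)ccc2)(<-[P:3](C)(C)C)(<-[P:4](C)(C)C)<-[CH2:5]=[CH:6]1C(OC)=O`

The aryl ring, the amino nitrogen that links it to a five-membered lactone carrying a chlorophenyl group, and the methyl ester on C6 pass through this step unchanged.

`[Pd+:2]<-1([c:1]2ccccc2NC2COC(=O)C=2c2cc(Cl)ccc2)(<-[P:3](C)(C)C)(<-[P:4](C)(C)C)<-[CH2:5]=[CH:6]1C(OC)=O>>[Pd+:2]<-1(<-[P:3](C)(C)C)(<-[P:4](C)(C)C)[C@@H:6]([CH2:5][c:1]12ccccc2NC1=C(c2cccc(c2)Cl)C(OC1)=O)C(=O)OC`

What happens here is the shift of an aryl carbon from cationic palladium to a bound alkene. On the metal sit the aryl carbon C1 and the alkene C5-C6, held side-on, with the ester on C6 and C5 a bare terminal methylene. The ligands on Pd2 at the start include two trimethylphosphine ligands. The whole is a singly charged cation, treated without a counterion. As drawn, C1-C5 forms, Pd2-C5 breaks and Pd2-C1 loosens. At the end C6 carries the metal and the ester, and C5 is a methylene between C6 and the aryl ring. At the start the alkene already lies near the plane of the other ligands, and the cost of turning it from an upright form is not counted. At the start C1 stands across Pd2 from P4, at the end C6 from P3, and no rearranged form was calculated. The neural network potential OrbMol v2 supplied both energies and geometries. C1 stays on Pd2 at the end in a looser hold, drawn as an arrow.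

The forecaster saw the structures, the type of step, the method and a remark on the start, but no number. The forecaster took the metal for a square planar cation with C1 cis to the alkene, and it judged that the alkene, lying near the coordination plane, needed little reorganisation before migration. It reasoned that the ester polarised the alkene and left C5 as the electrophilic end, so that the aryl group went to the unsubstituted C5 while the metal stayed on C6. It expected the electron-poor alkene to accept the migrating aryl readily, and it judged that P4, opposite C1, weakened the metal-aryl bond and helped the shift. Against this it weighed the strongly donating phosphines, which made the metal relatively electron-rich and, through back-donation, held the acrylate firmly, and the ortho amino substituent, whose crowding a twist of the aryl ring could relieve; the barrier it expected was moderate. It reasoned that turning an alkene pi bond and a metal-aryl bond into a carbon-carbon sigma bond and a metal-alkyl bond was clearly downhill, though a product short of a ligand, with an alkyl across from a phosphine, gave up part of that gain until a contact with the ester oxygen, an agostic hydrogen or the aryl ring recovered some of it. For the saddle point it expected a compact ring of the metal, C1, C5 and C6, slightly early on a downhill step, with Pd2-C1 stretched only modestly as the ipso carbon bridged the metal and C5.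

C1-C5 is 2.61 Å at the start, 2.07 Å in the transition state and 1.53 Å at the end. At the start Pd2-C1 is 2.07 Å, at the saddle point 2.16 Å. At the transition state Pd2-C5 comes to 2.40 Å; it is 2.42 Å at the start and 2.73 Å at the end. C6-C5 runs from 1.36 Å through 1.41 Å at the saddle to 1.52 Å. Pd2-C6 moves from 2.15 Å at the transition state to 2.08 Å at the end. Pd2-P4 comes to 2.34 Å at the saddle, against 2.42 Å at the start and 2.27 Å at the end. At the saddle point Pd2-P3 stands at 2.33 Å; it is 2.30 Å at the start and 2.40 Å at the end. OrbMol v2 approximates ωB97M-V/def2-TZVPD, and a small network trained at that level on similar steps corrected its electronic energies. The angle P4-Pd2-P3 is 93° at the start, 93° at the transition state and 96° at the end. The measure is gas-phase electronic energy, from the starting minimum. The path crosses a saddle point 4.4 kcal/mol above the start. The barrier rests on a single starting conformer. The second minimum sits 18.1 kcal/mol below the first, which leaves a barrier of 22.5 kcal/mol for the way back.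

Turning to the forecast, the guess for C1-C5 at the saddle point, 2.05 Å, turned out 0.02 Å too short, and the guess for Pd2-C1 in the transition state, 2.14 Å, ended up 0.02 Å too short. The guess for the barrier, 16.0 kcal/mol, ended up 11.6 kcal/mol too high, and for the end minus the start the forecast stood at -10.0 kcal/mol, 8.1 kcal/mol too high.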